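Question: how does the cyano group of `[H]/N=C(\N)C(N)C#N` travel from carbon to nitrogen to give `N#CN/C(N)=C\N`, how high is the climb, and what does the saddle point look like?

The forecaster could see the two drawn structures, the labels on the reacting atoms, and which bonds change. It could see no energy, no length and no bond order from the calculation. The labelled reaction is `[H]/[N:4]=[C:7](\N)[CH:3](N)[C:8]#N>>N#[C:8][NH:4]/[C:7](N)=[CH:3]\N`. In the reactant the cyano carbon C8 is bonded to the saturated carbon C3, which also bears an amino group. C3 is joined to C7, and C7 carries a second amino group and a double bond to the imine nitrogen N4. In the product C8 is attached to N4. So N4-C8 forms and C3-C8 breaks. As drawn, C3-C7 rises to a double bond and C7-N4 drops to a single bond. The four reacting atoms N4, C7, C3 and C8 make a ring of four atoms at the transition state.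

From these structures the forecaster pictured a bridged arrangement with C8 bound in part to both C3 and N4. The forecaster reasoned that the two amino groups would push electron density toward the departing cyano carbon. It thought that the lone pair on N4 would engage C8 as the bond from C3 stretched. The forecaster expected a nearly symmetric saddle point, and it expected the new bond to nitrogen to be somewhat shorter than the stretched bond to carbon. It reasoned that a single bond from carbon to nitrogen should be shorter than one between two carbons. With such assistance the barrier should, in the forecaster's view, stay away from the extreme. The forecaster judged the product to be a stable conjugated arrangement, so it expected that the transition state would lie in the middle of the path.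

Now the geometry. In the optimised saddle point the new bond appears as N4-C8 at 1.46 Å at the transition state, beside N4-C8 at 1.33 Å at the product end of the path. The blind forecast of 2.00 Å for N4-C8 at the transition state came out 0.54 Å too long. The bond that is given up starts as C3-C8 at 1.48 Å at the reactant end of the path, and the calculation finds C3-C8 at 1.88 Å at the transition state. On this second distance, the forecast of 2.10 Å for C3-C8 came out 0.22 Å too long.

The next question is how far each bond has come. A word on terms: by bond order is meant the Wiberg bond order in the IAO basis, by charge the IAO charge, at B3LYP-D3(BJ)/def2-SVP. The saddle point has an N4-C8 bond order of 0.91 at the transition state and a C3-C8 bond order of 0.52. In terms of progress, N4-C8 stands at 74% of its change in bond order, and C3-C8 stands at 49% of its change in bond order. The two forming and breaking bonds have made 62% of their change in bond order on average. As for the place of the saddle point on the path, the blind forecast that the transition state would be central does not hold: this is a late transition state.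

What remains is the height of the climb. By convention, unless something else is named, an energy here is an electronic energy at M06-2X/def2-TZVP on geometries from B3LYP-D3(BJ)/def2-SVP in the gas phase, and a barrier is counted from the minimum at the reactant end of the path. The shift of the cyano group has a barrier of 71.6 kcal/mol in electronic energy above the minimum at the reactant end of the path at M06-2X/def2-TZVP//B3LYP-D3(BJ)/def2-SVP in the gas phase. The blind forecast of 32.0 kcal/mol for the barrier in electronic energy above the minimum at the reactant end of the path at M06-2X/def2-TZVP//B3LYP-D3(BJ)/def2-SVP in the gas phase came out 39.6 kcal/mol too low.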